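On seeing `C[B:3](C)[CH2:4]/[CH:1]=[CH:8]\c1cccc(Cl)c1>>C[B:3](C)[C@H:8](c1cccc(Cl)c1)[CH:1]=[CH2:4]`, the forecaster thought of the empty p orbital on boron. The step drawn here, read from left to right, is a 1,3-borotropic shift of an allylboron compound. As drawn, B3 carries two methyl groups and is bonded to C4. C4 is joined to C1, C1 is doubly bonded to C8, and C8 carries the chlorine-bearing aryl ring. On the product side, B3 sits on C8 beside the same ring, and the double bond joins C1 and C4 at the end of the chain. B3-C4 breaks and the new bond B3-C8 forms, while C1-C8 drops to a single bond and C4-C1 rises to a double bond.

The forecaster pictured boron bridging both allyl ends at once in a compact cyclic arrangement. The forecaster reasoned that such a shift would be concerted and would have a low barrier. The methyl groups should supply no pi donation into the empty orbital, and that should leave boron free to bridge. Boron should stand roughly midway between C4 and C8, with both partial bonds stretched beyond a normal boron-carbon bond. The forecaster expected the product to lie somewhat above the reactant, since it would give up the conjugation between alkene and ring and would end with a less substituted alkene. The forecaster inferred that the forming bond B3-C8 should be a little longer than the breaking bond B3-C4, because the product would lie uphill and the new bond would form at a benzylic carbon, but the first reason was mistaken: by Hammond's postulate, an uphill step favours a later transition state with a shorter forming bond. Overall the transition state was expected to be close to symmetric and central.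

The calculation starts with the energies. The level is ωB97M-V/def2-TZVP//B3LYP-D3(BJ)/def2-SVP in the gas phase and the energies are given in electronic energy, unless something else is named; a barrier is counted from the reactant at its lowest located minimum. For the two sides of the step, the calculation gives a reaction energy of 3.2 kcal/mol in electronic energy between the separate, relaxed molecules of the two sides at ωB97M-V/def2-TZVP//B3LYP-D3(BJ)/def2-SVP in the gas phase. The step then faces a barrier of 14.1 kcal/mol in electronic energy above the reactant at its lowest located minimum at ωB97M-V/def2-TZVP//B3LYP-D3(BJ)/def2-SVP in the gas phase. The blind forecast of 13.0 kcal/mol for the barrier in electronic energy above the reactant at its lowest located minimum at ωB97M-V/def2-TZVP//B3LYP-D3(BJ)/def2-SVP in the gas phase came out 1.1 kcal/mol too low, which counts as a hit.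

The geometry comes next. The breaking bond starts from B3-C4 measuring 1.59 Å at the reactant end of the path and reaches B3-C4 measuring 1.87 Å at the transition state. The forecast of 2.05 Å for B3-C4 came out 0.18 Å too long. The forming bond ends up as B3-C8 measuring 1.60 Å at the product end of the path, and the saddle point has B3-C8 measuring 1.84 Å at the transition state. The forecast of 2.15 Å for B3-C8 came out 0.31 Å too long. B3-C8 at the transition state, 1.84 Å, and B3-C4, 1.87 Å, are about the same.

The next question is how far each bond has come. The bond orders are of Wiberg's kind, in the IAO basis and the charges are IAO charges, at B3LYP-D3(BJ)/def2-SVP. On boron, the calculation sets B3 with a charge of 0.35 e at the reactant end of the path beside B3 with a charge of 0.20 e at the transition state. For the departing carbon, the optimised structures have C4 with a charge of -0.38 e at the reactant end of the path and C4 with a charge of -0.30 e at the transition state. The receiving carbon has C8 with a charge of -0.16 e at the reactant end of the path and C8 with a charge of -0.18 e at the transition state. Inside the allyl unit, the saddle point has a C4-C1 bond order of 1.31 and a C1-C8 bond order of 1.21. The same structure carries a single imaginary frequency of 241i cm-1. B3-C8 makes up 46% of the stretching of the two forming and breaking bonds in the imaginary mode, and B3-C4 makes up 54% of the stretching of the two forming and breaking bonds in the imaginary mode. Around boron, the computed structure has a B3-C8 bond order of 0.57 at the transition state and a B3-C4 bond order of 0.54. B3-C8 has covered 59% of the way to its product bond order, and B3-C4 has covered 46% of the way to its product bond order. On average the two forming and breaking bonds stand at 53% of their change in bond order. The blind forecast that the transition state would be central holds: the saddle point is central.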